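`[cH:4]1[cH:2][n:11][n:5][cH:3][n:1]1.CC(=O)N[CH:6]=[CH2:7]`

The bonds to be made are C2-C6 and C3-C7, in `[cH:4]1[cH:2][n:11][n:5][cH:3][n:1]1.CC(=O)N[CH:6]=[CH2:7]>>CC(=O)N[C@@H:6]1[C@H:2]2[CH:4]=[N:1][C@H:3]([N:5]=[N:11]2)[CH2:7]1`.

As drawn, from left to right, this step is a Diels-Alder reaction of an azine with an alkene.

What are the two molecules? The azine `[cH:4]1[cH:2][n:11][n:5][cH:3][n:1]1` is a triazine, a six-membered ring of three carbon atoms and three nitrogen atoms, which runs C4, C2, N11, N5, C3, N1 and back to C4. Each of the three carbons bears one hydrogen, and the three nitrogens bear nothing beyond the ring. The alkene `[CH2:7]=[CH:6]NC(C)=O` has its double bond between C6 and C7. C6 bears one hydrogen and the nitrogen of an acetamide group, and that nitrogen carries a hydrogen and the acetyl group. C7 is a methylene end with two hydrogens.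

Which atoms meet? C2 and C3 stand opposite each other in the ring, with N11 and N5 between them on one side and C4 and N1 on the other. C2 bonds to C6, the carbon with the amide nitrogen, and C3 bonds to the methylene end C7.

What becomes of the remaining bonds? Nothing else is broken outright, and every other change is one of bond order. C6-C7 drops to a single bond. In the ring, C2-N11, N5-C3, C4-C2 and C3-N1 each drop to a single bond, while N11-N5 and C4-N1 each rise to a double bond.

What is new in the product? `CC(=O)N[C@H:6]1[CH2:7][C@@H:3]2[N:1]=[CH:4][C@H:2]1[N:11]=[N:5]2` is bicyclic: the two-carbon link of C6 and C7 now bridges C2 and C3 across the old ring, beside the two-atom links of N11 and N5 and of C4 and N1. C2 and C3 each bear one hydrogen and three ring bonds, and C6 still carries the amide nitrogen.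

B3LYP-D3(BJ)/def2-SVP for energies, geometries and harmonic frequencies alike, ideal gases at 298.15 K and 1 atm each; in this class two molecules meet at the saddle point, and barriers count from the separated molecules.

The Gibbs free energy of activation is the electronic barrier plus the changes in zero-point energy and thermal enthalpy, plus the entropy term, which is minus the temperature times the change in entropy.

The barrier goes from 14.2 kcal/mol in electronic energy to 29.6 kcal/mol in free energy: by +15.4 kcal/mol.

The entropy term alone comes to +14.5 kcal/mol: at the saddle point two molecules move as one unit, and free motion has turned into vibration.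

223 reactions of the class are counted: their median correction is +16.0 kcal/mol, and four of five run from +15.1 kcal/mol to +17.0 kcal/mol; here it lies inside that range.

A margin of 1.0 kcal/mol around the electronic barrier plus 16.0 kcal/mol took in at least four in five of these reactions: keep it for a further reaction.

Here: 14.2 kcal/mol plus 16.0 kcal/mol makes 30.2 kcal/mol, against 29.6 kcal/mol computed: 0.6 kcal/mol apart, inside the margin.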